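I start where the forecaster started: it thought of a carbene insertion run backwards. Let me see what the drawing says. The reactant is `C1N[C:8]12C[O:1][CH2:9]2`. C8 is a spiro carbon. It belongs to a three-membered ring with nitrogen and to a four-membered ring with O1. C9 sits in the four-membered ring, bonded to O1 and to C8, and it carries H9. The product is `C1N[C@H:8]1C[O+:1]=[CH-:9]`. C8-C9 breaks. C9-H9 breaks. C8-H9 forms. The four-membered ring is gone, the three-membered ring with nitrogen stays. C9 is drawn with a negative formal charge, O1 with a positive one. The three reacting atoms C8, C9 and H9 form a ring of three at the saddle point.

Now the forecaster's reasoning on the height. The forecaster reasoned that a carbon-carbon bond would be lost with only partial compensation. It reasoned that the opened ring and the lone pair on O1 would give something back. The forecaster assumed that the insertion direction would cost next to nothing. The climb should then be the energy of reaction plus a small extra, in the forecaster's view.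

On the geometry I retell the same logic. The forecaster concluded that the saddle point would lie close to the product. It expected C8-C9 to be stretched well beyond a single bond. It expected H9 to sit already close to C8.

I commit to that picture and turn to the calculation. Geometry comes first. The calculation starts with C8-C9 at 1.53 Å at the reactant end of the path and C9-H9 at 1.11 Å. At the saddle point it gives lengths of 1.34 Å for C8-H9 and 1.28 Å for C9-H9 and 2.12 Å for C8-C9 at the transition state. How far have the bonds changed? A word on the terms: the bond orders are of Wiberg's kind, in the IAO basis and the charges are IAO charges, at B3LYP-D3(BJ)/def2-SVP. The calculation finds that on average the three forming and breaking bonds stand at 46% of their change in bond order at the transition state. It also finds that the path runs in one stage.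

Now the energy. For the convention, energies are given in electronic energy at ωB97M-V/def2-TZVP//B3LYP-D3(BJ)/def2-SVP in the gas phase, unless something else is named, and a barrier is counted from the minimum at the reactant end of the path. The calculation gives a barrier of 86.7 kcal/mol in electronic energy above the minimum at the reactant end of the path at ωB97M-V/def2-TZVP//B3LYP-D3(BJ)/def2-SVP in the gas phase. It also gives a reaction energy of 46.0 kcal/mol in electronic energy between the minima at the two ends of the path at ωB97M-V/def2-TZVP//B3LYP-D3(BJ)/def2-SVP in the gas phase. So at this level the insertion direction, counted from the minimum at the product end, costs more than the forecaster's guess of next to nothing.

I go through the guesses one at a time. On the height: the blind forecast of 60.0 kcal/mol for the barrier in electronic energy above the minimum at the reactant end of the path at ωB97M-V/def2-TZVP//B3LYP-D3(BJ)/def2-SVP in the gas phase came out 26.7 kcal/mol too low. On the place of the saddle point: the blind forecast that the transition state would be late does not hold: the saddle point is central. On the new bond to hydrogen: the blind forecast of 1.35 Å for C8-H9 at the transition state came out 0.01 Å too long, which counts as a hit. On the opening ring bond: the forecast of 2.25 Å for C8-C9 came out 0.13 Å too long, which counts as a hit.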